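`C[C:1]#[CH:5].C1CCC([S:3][OH:6])C1>>C[C:1](=[CH2:5])[S@:3](C1CCCC1)=[O:6]`

`C[C:1]#[CH:5].CC(=O)OC[S:3][OH:6]>>CC(=O)OC[S@@:3]([C:1](C)=[CH2:5])=[O:6]`

The two reactions shown share their class: either one, taken from left to right as drawn, is a syn addition of a sulfenic acid to an alkyne over five centres, giving the vinyl sulfoxide.

One group is swapped between these two drawings: the cyclopentyl member has a cyclopentyl ring where the acetoxymethyl member has an acetoxymethyl group. The ring is attached through one carbon of its five-membered ring; the acetoxymethyl group is attached through its methylene carbon, with the ester oxygen and the acetyl unit beyond that carbon. On both sides the group stands directly on S3, one of the atoms whose bonds change. Each left-hand side holds two molecules: the terminal alkyne, with a methyl group on C1 and a hydrogen on C5, and the sulfenic acid, in which S3 carries O6 and O6 carries H6. Each right-hand side holds one molecule, the vinyl sulfoxide. Both members change the same bonds. C1-S3 is a new bond, and C5-H6 is a new bond, which gives C5 two hydrogens on the right. O6-H6 is lost. C5-C1 is drawn triple on the left and double on the right, and the sulfur-oxygen bond is drawn single on the left and double on the right.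

Right-hand side less left-hand side, taken between the separate, relaxed molecules of the two sides: that is either member's reaction energy; neither the level nor the medium changes: each number is a reaction energy at B3LYP-D3(BJ)/def2-SVP in the gas phase; reaction energies are ranked with their signs, the more negative being the lower, and not ranked at 1.0 kcal/mol or less apart; the structures of reactants and products were optimised once, at B3LYP-D3(BJ)/def2-SVP, and their harmonic frequencies come from that level too; a molecule's zero-point-corrected energy takes in, beside the electronic energy, the energy that its harmonic vibrations keep at absolute zero.

The reaction energies in electronic energy are -27.5 kcal/mol (the cyclopentyl member) and -20.4 kcal/mol (the acetoxymethyl member); the two differ by 7.1 kcal/mol, with the cyclopentyl member the lower.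

For the reaction energy in the zero-point-corrected energy the calculation returns -24.6 kcal/mol for the cyclopentyl member and -17.8 kcal/mol for the acetoxymethyl member: the cyclopentyl member is lower in reaction energy by 6.8 kcal/mol.

The acetoxymethyl member's reaction energy less the cyclopentyl member's equals the energy of an exchange on paper, in which the acetoxymethyl member's reaction runs forwards and the cyclopentyl member's backwards.

On going from electronic energy to the zero-point-corrected energy the reaction energy of the cyclopentyl member shifts by +2.9 kcal/mol, the one of the acetoxymethyl member by +2.6 kcal/mol; that takes the difference from +7.1 kcal/mol to +6.8 kcal/mol: a change of 0.3 kcal/mol.

Within the class (217 counted pairs from 172 reactions), the median shift of a reaction energy is 2.9 kcal/mol in size, the median change of a difference 0.1 kcal/mol; eight in ten differences change by 0.2 kcal/mol or less; a lower member is named in electronic energy in 144 pairs; in the zero-point-corrected energy that member stays lower in 143, gives way in none, and the call is too close in 1; that count includes this pair.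

For one more pair from the class, carry the difference in electronic energy over unchanged; eight times out of ten the difference in the zero-point-corrected energy lies within 0.2 kcal/mol of that; of the 144 ranked pairs the ranking survives in 143; one reaction energy alone shifts by 2.9 kcal/mol in the median, at least double the 0.1 kcal/mol of a difference; agreement between the two settings is counted; the accuracy of the harmonic treatment is a separate matter.

The rule, applied to this pair, misses by 0.3 kcal/mol, outside the 0.2 kcal/mol allowed; the cyclopentyl member stays the lower member, in electronic energy and in the zero-point-corrected energy.

How often such an estimate holds was counted on some computed cases of the class; for further cases it may hold less often.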